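The reactant `O=[C:4](O)[N:9]1C[C:6](=[N:8]O)C1` is a four-membered azetidine ring. Its nitrogen N9 carries the carbamic acid carbon C4, which bears a carbonyl oxygen and a hydroxyl group. Across the ring from N9 sits C6, which is doubly bonded to the oxime nitrogen N8, and N8 bears a hydroxyl group of its own. Two methylene groups link N9 and C6 on either side. In the product `O=[C:4](O)[N:8](O)[C:6]12C[N:9]1C2` the acid group stands on N8, and N9 is joined to C6 as well as to both methylene carbons, so two three-membered rings share the new bond. Read from the drawings, N9-C6 forms, C4-N8 forms and N9-C4 breaks, while C6-N8 drops to a single bond. The four reacting atoms N9, C6, N8 and C4 make up a ring of four atoms at the transition state.

From the structures alone, a forecaster expected N9 to reach across the ring toward C6 as the opening event. The forecaster reasoned that this attack would push electron density onto N8, and that N8 would only then be able to reach C4. It thought that N9-C6 would therefore change before C4-N8. Because the two events seemed separated, the forecaster concluded that the path would run in two stages through a single transition state. The forecaster judged the bicyclic product to be costly to build, so it expected a transition state late on the path. The forecaster pictured N9 as a poor nucleophile, and it expected the closure of small rings to add to the barrier.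

To follow the path, two conventions are needed. Throughout, energies are given in electronic energy at B3LYP-D3(BJ)/def2-SVP in the gas phase, unless something else is named, and a barrier is counted from the minimum at the reactant end of the path. In addition, bond orders are Wiberg bond orders in the IAO basis and charges are IAO charges.

What does the molecule look like where the bond changes set in? The distances to watch are the transannular gap between N9 and C6 and the gap from N8 to the acid carbon: 1% into the stretch of the path in which the bonds change, the electronic energy at B3LYP-D3(BJ)/def2-SVP in the gas phase stands at 35.1 kcal/mol above the minimum at the reactant end of the path; N9-C6 is 1.99 Å long (bond order 0.06), C4-N8 is 2.66 Å long (0.00), N9-C4 is 1.42 Å long (1.06).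

How high is the top of the path? The calculation finds a barrier of 87.0 kcal/mol in electronic energy above the minimum at the reactant end of the path at B3LYP-D3(BJ)/def2-SVP in the gas phase, and on the same geometries the second method yields a barrier of 81.3 kcal/mol in electronic energy above the minimum at the reactant end of the path at ωB97M-V/def2-TZVP//B3LYP-D3(BJ)/def2-SVP in the gas phase. On the height of the climb, the blind forecast of 52.0 kcal/mol for the barrier in electronic energy above the minimum at the reactant end of the path at B3LYP-D3(BJ)/def2-SVP in the gas phase was 35.0 kcal/mol too low.

Where on the path does this top lie? In the computed profile the transition state lies at 42% of the stretch of the path in which the bonds change. The blind forecast that the transition state would be late does not hold: judged by how far the bond changes have come, the transition state is central.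

The next question is how the two new bonds are timed against each other. For the ring closure, N9-C6 reaches half of its change at 39% of the stretch of the path in which the bonds change, and for the acyl transfer, C4-N8 reaches half of its change at 42% of that stretch. As to the sequence, the blind forecast that N9-C6 would change before C4-N8 along the path does not hold: along the path N9-C6 and C4-N8 change together. Regarding the number of stages, the forecast that the path would run in two stages does not hold: the path runs in one stage.

What remains is the far end of the stretch, where the same three distances describe the bicyclic skeleton and the acid group on its new nitrogen: 100% into the stretch of the path in which the bonds change, the electronic energy at B3LYP-D3(BJ)/def2-SVP in the gas phase stands at 47.2 kcal/mol above the minimum at the reactant end of the path; N9-C6 is 1.49 Å long (bond order 0.87), C4-N8 is 1.42 Å long (1.00), N9-C4 is 2.67 Å long (0.01).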